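The forecaster of this case saw the two structures and the bonds that change, and it saw nothing of the calculation: no energy, no length, no orbital and no charge. The reaction as drawn is `C[N-:4][N+:9]#[C:6]c1ccc(F)cc1.CC[C:3]#[CH:1]>>CC[c:3]1[c:6](-c2ccc(F)cc2)[n:9][n:4](C)[cH:1]1`. As drawn, from left to right, this step is a 1,3-dipolar cycloaddition of a nitrile imine to an alkyne. Here partner A is `C[N-:4][N+:9]#[C:6]c1ccc(F)cc1`, which bears N4, C6 and N9, and partner B is `[CH:1]#[C:3]CC`, which bears C1 and C3.

The drawing fixes a good deal. In partner A, the central atom N9 stands between N4 and C6. N4 bears a methyl group and a formal negative charge, N9 bears a formal positive charge, and C6 carries the fluorinated aryl ring. C6-N9 is drawn as a triple bond. In partner B, C3-C1 is also drawn as a triple bond, with an ethyl group on C3 and a hydrogen on C1. Two bonds form, C6-C3 and N4-C1. The product holds a five-membered ring, with three ring atoms from partner A and two from partner B. Each substituent stays on the atom that carried it.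

The drawing leaves open how high the path climbs and what the transition state looks like, and there the forecaster had to reason. The forecaster reasoned that the carbon terminus of the nitrile imine would be the more nucleophilic end. It thought that the terminal alkyne carbon would be the more accessible and electrophilic end, but it was probably mistaken about the polarity, as the ethyl group tends to make that carbon the more nucleophilic end. To the forecaster, the drawn pairing ran the other way, with C6 going to the internal carbon C3 and N4 going to the terminal carbon C1. The forecaster reasoned that the ethyl group would press against the aryl ring on this path. It expected what it took to be the weaker electronic pairing to add to that cost. The barrier should then be somewhat raised, and the forecaster expected a further increase in free energy from two molecules combining into one.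

For the distances, the forecaster reasoned that the carbon terminus would still lead the bonding. C6-C3 should then be the shorter of the two forming distances at the transition state. The ethyl group on C3 should keep that distance from becoming very short. The forecaster expected a strongly exergonic step, with two pi bonds converted into two sigma bonds. It concluded that the transition state would be early, with both forming bonds long and the ring only loosely assembled.

The setting, unless another is named: free energy (harmonic, 1 atm), ωB97M-V/def2-TZVP//B3LYP-D3(BJ)/def2-SVP, the gas phase, with a barrier measured from the separated molecules. How high is the climb? The calculation gives a barrier of 21.4 kcal/mol in free energy (harmonic, 1 atm) above the separated molecules at ωB97M-V/def2-TZVP//B3LYP-D3(BJ)/def2-SVP in the gas phase. The blind forecast of 26.0 kcal/mol for the barrier in free energy (harmonic, 1 atm) above the separated molecules at ωB97M-V/def2-TZVP//B3LYP-D3(BJ)/def2-SVP in the gas phase lies 4.6 kcal/mol over the calculated value. For the step as a whole, the calculation arrives at a reaction energy that comes to -91.7 kcal/mol in free energy (harmonic, 1 atm) between the separate, relaxed molecules of the two sides at ωB97M-V/def2-TZVP//B3LYP-D3(BJ)/def2-SVP in the gas phase.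

Next come the two forming bonds. The optimised structure has C6-C3 at 2.40 Å at the transition state. The forecast of 2.25 Å for C6-C3 is 0.15 Å shorter than the calculated value and counts as a hit. The other forming bond stands at N4-C1 at 2.35 Å. The forecast of 2.35 Å for N4-C1 is exactly the calculated value and counts as a hit. The new ring closes with C6-C3 at 1.43 Å at the product end of the path and N4-C1 at 1.36 Å.

The frontier orbitals begin with the HOMO of partner A at -5.9 eV at B3LYP-D3(BJ)/def2-SVP and the LUMO of partner A at -1.5 eV at B3LYP-D3(BJ)/def2-SVP. Across from them stand the HOMO of partner B at -7.3 eV at B3LYP-D3(BJ)/def2-SVP and the LUMO of partner B at 1.0 eV at B3LYP-D3(BJ)/def2-SVP. The gap from the HOMO of partner A to the LUMO of partner B at B3LYP-D3(BJ)/def2-SVP, 7.0 eV, is larger than the gap from the HOMO of partner B to the LUMO of partner A at B3LYP-D3(BJ)/def2-SVP, 5.8 eV. Charges are IAO charges and bond orders are Wiberg bond orders in the IAO basis, at B3LYP-D3(BJ)/def2-SVP. On the transfer of charge, partner A has given up 0.04 e of charge at the transition state, and partner B has taken up 0.04 e of charge at the transition state. Atom by atom, the nitrogen terminus of the dipole has -0.27 e on N4 at the reactant end of the path, set beside -0.20 e on N4 at the transition state. Its carbon terminus has -0.06 e on C6 at the reactant end of the path, set beside -0.01 e on C6 at the transition state. The internal alkyne carbon has -0.04 e on C3 at the reactant end of the path, set beside -0.06 e on C3 at the transition state. The terminal alkyne carbon has -0.25 e on C1 at the reactant end of the path, set beside -0.23 e on C1 at the transition state.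

What remains is the look of the transition state. The forming bonds show a C6-C3 bond order of 0.20 and an N4-C1 bond order of 0.21. The two drawn triple bonds stand at a C6-N9 bond order of 2.01 and a C3-C1 bond order of 2.64. The two forming bonds have made 16% of their change in bond order on average. At the transition state, C6-C3 and N4-C1 are about equally far along. The path has a single stage. The blind forecast that the transition state would be early holds: the saddle point is early.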